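Let us put the step on the board and read it slowly: `COC(=O)[C@:7]12[C@@H](C)[C@H](C=O)[C@H:4]([CH:1]=[CH:9]1)[O:2][C:5]2=O>>COC(=O)[C:7]1=[CH:9][CH:1]=[CH:4][C@@H](C=O)[C@@H]1C.O=[C:5]=[O:2]`.

Looking at these structures, the forecaster thought of carbon dioxide leaving in one concerted movement while the ring alkene shifted into a conjugated diene. As drawn, from left to right, this step is a retro-Diels-Alder loss of carbon dioxide from the bicyclic adduct of a 2-pyrone and an alkene.

Before we follow that thought, we should read what is drawn. On the left we have a bicyclic lactone. C7 carries the ester group and is joined to C5, the lactone carbonyl carbon. C5 is joined to O2, and O2 is joined to C4, so a two-atom bridge spans C7 and C4. The alkene lies between C1 and C9. The carbon next to C7 carries a methyl group, and the carbon next to C4 carries the aldehyde group. On the right the bridge is gone. Two bonds break, C7-C5 and C4-O2. C5, with its carbonyl oxygen, and O2 leave as carbon dioxide, and O2-C5 rises to a double bond. In the ring, C7-C9 and C1-C4 each rise to a double bond, and C9-C1 drops to a single bond.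

What did the forecaster make of the two breaking bonds? It reasoned that the ester group on C7 could delocalize the character developing at C7 as C7-C5 loosened. It thought that the alkene beside C4 would stabilize a lengthening C4-O2. The forecaster judged the carbon-oxygen bond to be the weaker and more polar of the two, so it expected C4-O2 to stretch somewhat further than C7-C5. Both bonds should stand well beyond bonding distance at the saddle point.

For the height of the climb, the forecaster reasoned from the driving force. It expected that force to come from the release of a very stable small molecule and the gain of conjugation in the diene. It argued that the product diene would limit the release of energy, so the barrier should be typical of such extrusions. The forecaster judged from the driving force and the partly stretched bonds that the transition state would be central.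

Now let us go to the calculation, and start with the carbon-carbon bond of the bridge. The optimised lactone has a C7-C5 distance of 1.54 Å at the reactant end of the path, and the saddle point has a C7-C5 distance of 1.82 Å at the transition state. The forecast of 2.12 Å for C7-C5 came out 0.30 Å too long.

Next we take the carbon-oxygen bond of the bridge, with a C4-O2 distance of 1.45 Å at the reactant end of the path and, at the saddle point, a C4-O2 distance of 2.12 Å at the transition state. Here, the forecast of 2.20 Å for C4-O2 came out 0.08 Å too long, which counts as a hit.

What moves as the system crosses this point? The saddle point carries a single imaginary frequency of 551i cm-1. Of the stretching of the two breaking bonds in the imaginary mode, C7-C5 makes up 64%.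

How high is the climb to get there? For the energies, barriers are counted from the minimum at the reactant end of the path; unless something else is named they are given in electronic energy with zero-point energy, in the gas phase, at ωB97M-V/def2-TZVP//B3LYP-D3(BJ)/def2-SVP. The computed step has a barrier in electronic energy with zero-point energy above the minimum at the reactant end of the path at ωB97M-V/def2-TZVP//B3LYP-D3(BJ)/def2-SVP in the gas phase that comes to 34.4 kcal/mol. The blind forecast of 31.0 kcal/mol for the barrier in electronic energy with zero-point energy above the minimum at the reactant end of the path at ωB97M-V/def2-TZVP//B3LYP-D3(BJ)/def2-SVP in the gas phase came out 3.4 kcal/mol too low.

For the step from end to end we write down a reaction energy of -11.6 kcal/mol in electronic energy with zero-point energy between the minima at the two ends of the path at ωB97M-V/def2-TZVP//B3LYP-D3(BJ)/def2-SVP in the gas phase.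

That leaves the look of the transition state, and for this we need one more convention: by bond order is meant the Wiberg bond order in the IAO basis, by charge the IAO charge, at B3LYP-D3(BJ)/def2-SVP. In the ring we read a C7-C9 bond order of 1.23 at the transition state, with C1-C4 and C9-C1 beside it at a C1-C4 bond order of 1.40 and a C9-C1 bond order of 1.48. The departing fragment has an O2-C5 bond order of 1.50. In the bridge we find a C7-C5 bond order of 0.56 and a C4-O2 bond order of 0.30. As for the course of the path, along the path the bonds change in one stage, and along the path C4-O2 changes before C7-C5. The two breaking bonds come with a synchronicity of 0.73 at the transition state. C7-C5 has made 39% of its change in bond order at the transition state, and C4-O2 has made 67% of its change in bond order. On average the two breaking bonds stand at 53% of their change in bond order. The blind forecast that the transition state would be central holds: this is a central transition state.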